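Which bonds have to be made and broken in `CC(=O)/[CH:1]=[N+:9](\C)[CH2-:4].CO/[CH:5]=[CH:6]/C>>CO[C@@H:5]1[C@H:1](C(C)=O)[N:9](C)[CH2:4][C@H:6]1C`, and how high is the barrier of this step?

The step drawn here, read from left to right, is a 1,3-dipolar cycloaddition of an azomethine ylide to an alkene.

Two bonds have to be made, C1-C5 and C4-C6, and no bond breaks; C5-C6 and C1-N9 each drop to a single bond. The ylide `CC(=O)/[CH:1]=[N+:9](\C)[CH2-:4]` carries its positive formal charge on N9, which also bears a methyl group. N9 is doubly bonded to C1, a carbon with one hydrogen and an acetyl group, and singly bonded to C4, a methylene end with the negative formal charge. The alkene `CO/[CH:5]=[CH:6]/C` is drawn trans: C5 bears a methoxy group and C6 a methyl group, each beside one hydrogen. The saddle point of this step has the exo shape, with the acetyl carbonyl group s-cis to the reacting C1-N9 double bond. Endo and exo go by the alkene's methyl group here, and not by its ether group.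

The product `CO[C@@H:5]1[C@H:1](C(C)=O)[N:9](C)[CH2:4][C@H:6]1C` is a neutral pyrrolidine, a saturated ring of five atoms. C1, C5 and C6 are now stereocentres, C4 is a ring methylene between N9 and C6, and N9 is a tertiary amine nitrogen.

In this class two molecules meet at the saddle point; level, geometries and harmonic frequencies: B3LYP-D3(BJ)/def2-SVP, gas phase; both barriers count from the separated molecules. No vibration is ever at rest; what all of them keep at absolute zero is the zero-point energy, and its change enters the barrier. This step shows 2.5 kcal/mol as electronic barrier and 3.6 kcal/mol with zero-point energy, hence a correction of +1.1 kcal/mol. The corrections of 170 counted steps of the class have a median of +1.5 kcal/mol; four fifths lie from +1.1 kcal/mol to +1.9 kcal/mol; the step told here lies at the lower end of that range. With only the electronic barrier of a further step in hand: add 1.5 kcal/mol, keep 0.4 kcal/mol as margin; at least four of five counted steps lay inside. Applied here the rule yields 4.0 kcal/mol, the calculation 3.6 kcal/mol; that leaves 0.4 kcal/mol, which is inside the margin.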